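Exam question: for the four rival paths from `C=CC(=C)Br` and `CO/C=C/C=O`, how far have the new bonds come at each transition state, and what barrier does each path have?

All four paths start from the same two molecules, labelled `Br[C:2]([CH:9]=[CH2:5])=[CH2:7]` and `CO/[CH:8]=[CH:1]/C=O`, and they differ in which ends meet and in the name of the transition state's shape. In `[CH2:5]=[CH:9][C:2](=[CH2:7])Br`, C2 carries the bromine and is double-bonded to the methylene end C7, while C9 joins C2 to the other methylene end, C5. In `CO/[CH:8]=[CH:1]/C=O`, C8 carries the methoxy group, C1 carries the formyl group, and C1 and C8 share the double bond. These ends can pair in two ways. On the para paths, C5-C1 and C7-C8 form. On the meta paths, C5-C8 and C7-C1 form. Each pairing has an exo and an endo path. The para paths end in `CO[C@@H:8]1[CH2:7][C:2](Br)=[CH:9][CH2:5][C@H:1]1C=O` (exo) and `CO[C@H:8]1[CH2:7][C:2](Br)=[CH:9][CH2:5][C@@H:1]1C=O` (endo), the meta paths in `CO[C@@H:8]1[CH2:5][CH:9]=[C:2](Br)[CH2:7][C@H:1]1C=O` (endo) and `CO[C@H:8]1[CH2:5][CH:9]=[C:2](Br)[CH2:7][C@@H:1]1C=O` (exo). Within each pairing, the exo and endo products are drawn as mirror images, but each path gives both enantiomers. In the drawn para products, C2 stands opposite C1 in the six-membered ring; in the drawn meta products, C7 sits between C2 and C1. Whatever the pairing, C9-C2 rises to a double bond, while C5-C9, C2-C7 and C1-C8 each drop to a single bond. At every transition state the reacting atoms form a ring of six atoms.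

Three things are open. How far has each new bond come? What barrier does each path have? What sets the transition states apart?

For the new bonds, the bond orders are of Wiberg's kind, in the IAO basis, at B3LYP-D3(BJ)/def2-SVP. Take the exo para path: C5-C1 has covered 28% of the way to its product bond order at the transition state of the exo para path, and C7-C8 has covered 52% of the way to its product bond order. For this pair, the two forming bonds have made 40% of their change in bond order on average. The endo para path makes the same two bonds. In the calculation, C5-C1 has covered 31% of the way to its product bond order at the transition state of the endo para path, and C7-C8 has covered 43% of the way to its product bond order. For this pair, the two forming bonds have made 37% of their change in bond order on average. Now the meta pairing, beginning with its endo path. In the optimised structure, C5-C8 has covered 43% of the way to its product bond order at the transition state of the endo meta path, and C7-C1 has covered 32% of the way to its product bond order. For this pair, the two forming bonds have made 37% of their change in bond order on average. The exo meta path closes the same ring. Its structure gives this: C5-C8 has covered 46% of the way to its product bond order at the transition state of the exo meta path, and C7-C1 has covered 35% of the way to its product bond order. For this pair, the two forming bonds have made 41% of their change in bond order on average.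

With the four structures in view, the energies come next. Energies are given in electronic energy at ωB97M-V/def2-TZVP//B3LYP-D3(BJ)/def2-SVP in the gas phase, unless something else is named, and a barrier is counted from the separated molecules. What barrier does each path have? In the calculation, in rising order of the barrier in electronic energy above the separated molecules at ωB97M-V/def2-TZVP//B3LYP-D3(BJ)/def2-SVP in the gas phase: the endo meta path, 23.3 kcal/mol, and the endo para path, 23.4 kcal/mol, and the exo meta path, 23.8 kcal/mol, and the exo para path, 24.1 kcal/mol, about the same. Set the two endo paths side by side: the barrier in electronic energy above the separated molecules at ωB97M-V/def2-TZVP//B3LYP-D3(BJ)/def2-SVP in the gas phase of the endo meta path and that of the endo para path lie 0.1 kcal/mol apart, which counts as about the same. The endo meta path and the endo para path lie too close to name a winner. The two meta paths can be set beside each other as well: the barrier in electronic energy above the separated molecules at ωB97M-V/def2-TZVP//B3LYP-D3(BJ)/def2-SVP in the gas phase of the exo meta path and that of the endo meta path lie 0.5 kcal/mol apart, which counts as about the same. Across the four paths, the computed barriers show a range of 0.8 kcal/mol between the lowest and the highest value of the barrier in electronic energy above the separated molecules at ωB97M-V/def2-TZVP//B3LYP-D3(BJ)/def2-SVP in the gas phase in the series.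

What sets the transition states apart? One question is how evenly the two new bonds advance on each path. On that count, in rising order of the synchronicity at the transition state: the exo para path, 0.69; the endo para path, 0.83, and the endo meta path, 0.86, and the exo meta path, 0.86, about the same. Which new bond has come further on the exo para path? At the transition state of the exo para path, C7-C8 is further along than C5-C1. Where does each transition state stand on its path? The transition state of the exo para path is early, and the transition state of the endo para path is early. Turning to the meta paths, the transition state of the endo meta path is early, and the transition state of the exo meta path is central. And the products at the end of each path? As computed, in rising order of the reaction energy in electronic energy between the separate, relaxed molecules of the two sides at ωB97M-V/def2-TZVP//B3LYP-D3(BJ)/def2-SVP in the gas phase: the endo para path, -39.6 kcal/mol, and the exo para path, -39.6 kcal/mol, and the endo meta path, -39.3 kcal/mol, and the exo meta path, -39.0 kcal/mol, about the same. The gap between the mirror-image meta products can only come from the conformers computed.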